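`[CH:3]#[N+:7][NH-:1].CC/[CH:5]=[CH:2]/[N+](=O)[O-]>>CC[C@@H:5]1[CH:3]=[N:7][NH:1][C@H:2]1[N+](=O)[O-]`

`[CH:3]#[N+:7][NH-:1].O=[N+]([O-])/[CH:2]=[CH:5]/C1CC1>>O=[N+]([O-])[C@H:2]1[NH:1][N:7]=[CH:3][C@@H:5]1C1CC1`

The pair shown is made of two reactions of a single class: each time, from left to right as drawn, a 1,3-dipolar cycloaddition of a nitrile imine to an alkene.

The single change between the two structures: the ethyl member has an ethyl group on C5, the cyclopropyl member a cyclopropyl group on C5. Left-hand side, both members: two separate molecules. One is the nitrile imine, a chain of three atoms, C3, N7 and N1, with C3 triple-bonded to N7, a formal plus charge on N7 and a formal minus charge on N1. The other is the alkene, with a C5-C2 double bond and a nitro group on C2. Right-hand side, both members: one molecule, a ring of five atoms running C5, C3, N7, N1, C2 and back to C5. Two bonds are new: C3-C5 forms and N1-C2 forms. C3-N7 is a double bond on the right, and C5-C2 drops to a single bond. No pair of bonded atoms comes apart as drawn, and the formal charges on N7 and N1 are gone. The changed group sits directly on C5 on both sides: on the left on an alkene carbon, on the right on a ring carbon bonded to C3 and C2. C5 is itself one end of the new bond C3-C5, and C2, the end of N1-C2, is its neighbour.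

Gas phase and electronic energy are common to the four reaction energies; lower means more negative or less positive, and a lower member is named only where the two differ by more than 1.0 kcal/mol; one definition serves both members: right-hand side less left-hand side, taken between the separate, relaxed molecules of the two sides; reactants and products keep the structures optimised at B3LYP-D3(BJ)/def2-SVP, at whichever level their energy is computed.

At M06-2X/def2-TZVP the ethyl member shows a reaction energy of -67.1 kcal/mol, the cyclopropyl member one of -65.7 kcal/mol, so that the ethyl member lies 1.4 kcal/mol lower.

For the reaction energy at ωB97M-V/def2-TZVP the calculation returns -70.7 kcal/mol for the ethyl member and -69.7 kcal/mol for the cyclopropyl member; the two differ by 1.0 kcal/mol: too close to call.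

The difference, the cyclopropyl member's reaction energy less the ethyl member's, is what a formal exchange would cost or give: the cyclopropyl member's reaction forwards together with the ethyl member's backwards.

As the level changes, the ethyl member's reaction energy shifts by -3.6 kcal/mol, the cyclopropyl member's by -4.0 kcal/mol: the difference goes from +1.4 kcal/mol to +1.0 kcal/mol, a change of 0.4 kcal/mol.

Within the class (178 counted pairs from 213 reactions), 0.2 kcal/mol is the median size of a difference's change, 3.4 kcal/mol that of a reaction energy's shift; in eight pairs out of ten the change is 0.5 kcal/mol or less; a lower member is named at M06-2X/def2-TZVP in 120 pairs; at ωB97M-V/def2-TZVP that member stays lower in 114, gives way in none, and the call is too close in 6; this pair was itself counted for the class.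

Looking ahead to the next pair of this class, the difference at M06-2X/def2-TZVP is kept as the estimate at ωB97M-V/def2-TZVP, with 0.5 kcal/mol either way covering eight cases out of ten; in 114 of the 120 ranked pairs the lower member stays the same; for a single reaction energy the median shift is 3.4 kcal/mol: at least twice a difference's 0.2 kcal/mol; what is measured is the change of level, not the error of either level.

Carried over unchanged, this pair's difference would be off by 0.4 kcal/mol, within the 0.5 kcal/mol allowed; the ranking that can be given at M06-2X/def2-TZVP, with the ethyl member lower, is too close to call at ωB97M-V/def2-TZVP.

How often such an estimate holds was counted on some computed cases of the class; for further cases it may hold less often.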